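Two bonds have to change in `[SH-:2].C[S:1](=O)(=O)[N:5]1C[CH2:4]1>>C[S:1](=O)(=O)[N-:5]C[CH2:4][SH:2]`: S2-C4 has to form and C4-N5 has to break. The step drawn here, read from left to right, is a ring opening of an aziridine by an anionic nucleophile.

Take the partners one at a time. The sulfur partner is `[SH-:2]`: a single sulfur, S2, with one hydrogen and the negative charge. The other partner is `C[S:1](=O)(=O)[N:5]1C[CH2:4]1`. Its three-membered ring holds N5, C4 and one further carbon, which carries no label and stays bonded to N5 on both sides of the arrow. N5 also carries the sulfonyl group, with S1 at its centre and two oxygens and a methyl group on S1. That partner has no formal charge anywhere, so the whole charge of the pair sits on S2 as drawn.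

The product is `C[S:1](=O)(=O)[N-:5]C[CH2:4][SH:2]`. Read along its chain: S1, N5, the unlabelled carbon, C4, S2. The ring is gone, S2 is the end of the chain with its hydrogen still on it, and the negative charge now stands on N5. The methyl group and the two oxygens on S1 come through the drawing unchanged. Only C4 is touched by both bond changes: it takes on S2 and gives up N5.

That is all the drawing can tell. What I want from the calculation is where the transition state sits, how tall the barrier is, and what energy separates the two ends of the path. The level is B3LYP-D3(BJ)/ma-def2-SVP (with p functions on hydrogen) in a conductor-like polarizable continuum model of methanol and the energies are given in electronic energy, unless something else is named; a barrier is counted from the complex of the two partners; the geometries were optimised in that medium too. By bond order is meant the Wiberg bond order in the IAO basis. The path has a single stage.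

The atom to watch is C4, which carries both changing bonds. Along the computed path, at 24% of the stretch of the path in which the bonds change the electronic energy at B3LYP-D3(BJ)/ma-def2-SVP (with p functions on hydrogen) in a conductor-like polarizable continuum model of methanol is 13.3 kcal/mol above the complex of the two partners, with S2-C4 at 2.74 Å (bond order 0.16), C4-N5 at 1.74 Å (0.70).

Where does the transition state lie? The transition state lies at 37% of the stretch of the path in which the bonds change. How far has the bond change come there, by bond order? The two forming and breaking bonds have made 38% of their change in bond order at the transition state, on average: by that measure (under 40% early, over 60% late) it is early; where it lies on the way, in per cent of the stretch, is another measure. How high does the reaction have to go to get across? The climb comes out as a barrier in electronic energy above the complex of the two partners at B3LYP-D3(BJ)/ma-def2-SVP (with p functions on hydrogen) in a conductor-like polarizable continuum model of methanol that comes to 15.3 kcal/mol. Right next to that comes a barrier in electronic energy above the complex of the two partners at ωB97M-V/def2-TZVP//B3LYP-D3(BJ)/ma-def2-SVP (with p functions on hydrogen) in a conductor-like polarizable continuum model of methanol that comes to 17.1 kcal/mol.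

Back to C4 and the two atoms on it, S2 and N5. In the calculation, at 99% of the stretch of the path in which the bonds change the electronic energy at B3LYP-D3(BJ)/ma-def2-SVP (with p functions on hydrogen) in a conductor-like polarizable continuum model of methanol is 8.5 kcal/mol below the complex of the two partners, with S2-C4 at 2.05 Å (bond order 0.92), C4-N5 at 2.37 Å (0.07). The point at 99% of that stretch is not the path's end: its energy stands 9.6 kcal/mol above the minimum at the product end of the path. The calculation gives a reaction energy of -18.1 kcal/mol in electronic energy between the minima at the two ends of the path at B3LYP-D3(BJ)/ma-def2-SVP (with p functions on hydrogen) in a conductor-like polarizable continuum model of methanol.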